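The question is how high the barrier of the step `FC(F)(F)[C:5]#[N+:1][S-:3].COC(=O)[C:4]#[C:9]C(F)(F)F>>COC(=O)[c:4]1[c:5](C(F)(F)F)[n:1][s:3][c:9]1C(F)(F)F` is, and which of its several numbers deserves that name.

C5 bears a trifluoromethyl group and is triple-bonded to N1, which carries S3. N1 is drawn with the positive charge and S3 with the negative one. C4 bears the methyl ester group, C9 bears a trifluoromethyl group, and C4-C9 is the triple bond of the other partner. The new bonds are C5-C4 and S3-C9. The product is a five-membered ring of three carbons, a nitrogen and a sulfur.

As drawn, from left to right, this step is a 1,3-dipolar cycloaddition of a nitrile sulfide to an alkyne.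

The forecaster reasoned that both partners were poor in electrons. It thought the frontier orbital interaction would be weak in either direction for that reason. It reasoned that the nitrile sulfide would still be an intrinsically reactive dipole with a soft sulfur end. It expected the first point to push the barrier up and the second to keep it down. The forecaster reasoned that two pi bonds would be traded for two sigma bonds. It reasoned, mistakenly, that the weak nitrogen-sulfur linkage would be consumed, when in fact that bond is kept in the product's ring. It expected a negative reaction energy on both counts.

Now the numbers: what follows is electronic energy at ωB97M-V/def2-TZVP on geometries from B3LYP-D3(BJ)/def2-SVP in the gas phase wherever nothing else is named, with each barrier counted from the separated molecules. The calculation gives a 2.9 kcal/mol barrier in electronic energy above the separated molecules at ωB97M-V/def2-TZVP//B3LYP-D3(BJ)/def2-SVP in the gas phase. The blind forecast of 13.0 kcal/mol for the barrier in electronic energy above the separated molecules at ωB97M-V/def2-TZVP//B3LYP-D3(BJ)/def2-SVP in the gas phase lies 10.1 kcal/mol over the calculated value.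

The kind of energy comes next. Zero-point energy brings a 3.4 kcal/mol barrier in electronic energy with zero-point energy above the separated molecules at ωB97M-V/def2-TZVP//B3LYP-D3(BJ)/def2-SVP in the gas phase. Going from electronic energy to electronic energy with zero-point energy at B3LYP-D3(BJ)/def2-SVP in the gas phase moves the barrier, counted from the separated molecules, by 0.5 kcal/mol, which counts as about the same. Enthalpy brings a 3.2 kcal/mol barrier in enthalpy above the separated molecules at ωB97M-V/def2-TZVP//B3LYP-D3(BJ)/def2-SVP in the gas phase. Free energy comes out as a 17.6 kcal/mol barrier in free energy (harmonic, 1 atm) above the separated molecules at ωB97M-V/def2-TZVP//B3LYP-D3(BJ)/def2-SVP in the gas phase. Going from electronic energy to free energy (harmonic, 1 atm) at B3LYP-D3(BJ)/def2-SVP in the gas phase raises the barrier, counted from the separated molecules, by 14.8 kcal/mol. The treatment of the low modes yields a 17.7 kcal/mol barrier in free energy (low modes after Grimme, 1 atm) above the separated molecules at ωB97M-V/def2-TZVP//B3LYP-D3(BJ)/def2-SVP in the gas phase.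

The standard state of a free energy for dissolved molecules is a reference concentration of a mole per litre, where a gas takes a reference pressure. On that footing the harmonic treatment yields a 15.7 kcal/mol barrier in free energy (harmonic, 1 M) above the separated molecules at ωB97M-V/def2-TZVP//B3LYP-D3(BJ)/def2-SVP in the gas phase. The low-mode treatment yields a 15.8 kcal/mol barrier in free energy (low modes after Grimme, 1 M) above the separated molecules at ωB97M-V/def2-TZVP//B3LYP-D3(BJ)/def2-SVP in the gas phase.

The count can also start elsewhere, at the minimum where the two partners already lie together. From there the calculation has a 7.9 kcal/mol barrier in electronic energy above the complex of the two partners at ωB97M-V/def2-TZVP//B3LYP-D3(BJ)/def2-SVP in the gas phase. Enthalpy there comes to a 7.0 kcal/mol barrier in enthalpy above the complex of the two partners at ωB97M-V/def2-TZVP//B3LYP-D3(BJ)/def2-SVP in the gas phase. Free energy there comes to a 9.1 kcal/mol barrier in free energy (low modes after Grimme, 1 atm) above the complex of the two partners at ωB97M-V/def2-TZVP//B3LYP-D3(BJ)/def2-SVP in the gas phase.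

How far apart do the two zeros lie? Counted from the complex of the two partners the barrier in electronic energy at B3LYP-D3(BJ)/def2-SVP in the gas phase is 7.8 kcal/mol higher than counted from the separated molecules. The depth of the complex is no sharp number here: in a double-zeta basis close partners borrow each other's basis functions, and that lowers both the complex and the transition state by a few kcal/mol against the separated molecules.

Now to where the step leads. The path ends with a reaction energy of -96.6 kcal/mol in electronic energy between the minima at the two ends of the path at ωB97M-V/def2-TZVP//B3LYP-D3(BJ)/def2-SVP in the gas phase. The same path also carries a reaction energy of -85.7 kcal/mol in electronic energy between the minima at the two ends of the path at B3LYP-D3(BJ)/def2-SVP in the gas phase. The two sides show a reaction energy of -101.7 kcal/mol in electronic energy between the separate, relaxed molecules of the two sides at ωB97M-V/def2-TZVP//B3LYP-D3(BJ)/def2-SVP in the gas phase. The blind forecast of -68.0 kcal/mol for the reaction energy in electronic energy between the separate, relaxed molecules of the two sides at ωB97M-V/def2-TZVP//B3LYP-D3(BJ)/def2-SVP in the gas phase lies 33.7 kcal/mol over the calculated value.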